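Which bonds have to be made and broken to get from the left side to the right side of `c1ccc([N+:8](=[CH2:3])[O-:4])cc1.FC(F)[C:7]#[CH:5]>>FC(F)[C:7]1=[CH:5][O:4][N:8](c2ccccc2)[CH2:3]1`?

C3-C7 and O4-C5 are the two bonds to make, and each of them joins one molecule to the other. The remaining changes in the drawing are changes of bond order: C3-N8 drops to a single bond, and C7-C5, a triple bond on the left, drops to a double bond.

The step drawn here, read from left to right, is a 1,3-dipolar cycloaddition of a nitrone to an alkyne.

Take the left side one molecule at a time. The nitrone `c1ccc([N+:8](=[CH2:3])[O-:4])cc1` has its methylene end at C3 and carries a phenyl ring on N8. As drawn, N8 bears the formal positive charge and O4 the formal negative charge. The alkyne `FC(F)[C:7]#[CH:5]` has a hydrogen on C5 and the difluoromethyl group on C7. Of the bonds drawn on the left, none is cut through completely. The new bonds pair the methylene carbon C3 with C7, the carbon that bears the difluoromethyl group, and the oxygen O4 with C5, the carbon that bears the hydrogen. The right side holds a single molecule with a five-membered ring, `FC(F)[C:7]1=[CH:5][O:4][N:8](c2ccccc2)[CH2:3]1`. Its ring runs from N8 through C3, C7, C5 and O4 back to N8. The formal charges of N8 and O4 are gone on this side.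

Both reaction energies are differences between the separate, relaxed molecules of the two sides, product side less reactant side; in this class two molecules become one; the geometries, the harmonic frequencies and the energies all come from one level, B3LYP-D3(BJ)/def2-SVP in the gas phase. The correction of this step is +4.1 kcal/mol: its reaction energy is -60.4 kcal/mol in electronic energy and -56.3 kcal/mol with zero-point energy. Every vibration keeps some energy even at absolute zero, its zero-point energy; two molecules end as one, so free motion has turned into further vibrations, and the product side holds more zero-point energy. Whatever the class, over 22,029 computed steps in which two molecules become one, the largest with 28 non-hydrogen atoms, +4.5 kcal/mol is the median correction, and from +3.4 kcal/mol to +5.6 kcal/mol lie four in five; without a class to go by, the estimate is the electronic reaction energy plus 4.5 kcal/mol, give or take 1.1 kcal/mol. That margin comes from the classes counted, most of them cycloadditions, and holds less often outside them. Set apart as this class, 424 counted steps show a median correction of +3.9 kcal/mol, with +3.3 kcal/mol to +4.3 kcal/mol for four in five; the step told here stands inside that range. With the class known, add 3.9 kcal/mol to a further step's electronic reaction energy to get the one with zero-point energy, with a margin of 0.6 kcal/mol, that range's farthest reach from its median; such a margin covers the correction alone and says nothing of how accurate either reaction energy is. Worked on this step, the rule by the count of molecules gives -55.9 kcal/mol; computed: -56.3 kcal/mol; 0.4 kcal/mol apart, inside the count's margin of 1.1 kcal/mol. Worked with the class's median, -60.4 kcal/mol plus 3.9 kcal/mol comes to -56.5 kcal/mol, 0.2 kcal/mol from the computed -56.3 kcal/mol, inside the class's margin of 0.6 kcal/mol; here the class's rule comes nearer.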